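What a forecaster had at hand for this step was the drawing of the two partners and of the product, the bonds that change, the level and the medium; what it could not see was any number of the calculation. The reaction as drawn is `CC(=O)/[CH:2]=[N+:8](\C)[CH2-:4].C/[CH:7]=[CH:6]/CC#N>>CC(=O)[C@@H:2]1[N:8](C)[CH2:4][C@@H:6](CC#N)[C@@H:7]1C`. As drawn, from left to right, this step is a 1,3-dipolar cycloaddition of an azomethine ylide to an alkene. Partner A is `[CH2-:4]/[N+:8](C)=[CH:2]/C(C)=O`, which bears C2, C4 and N8, and partner B is `C/[CH:7]=[CH:6]/CC#N`, which bears C6 and C7.

In partner A the nitrogen N8 stands between C2 and C4 and carries a methyl group. C2 bears an acetyl group and one hydrogen, while C4 is a bare methylene end. N8 is drawn with the formal positive charge and C4 with the formal negative charge. In partner B the double bond joins C7, which bears a methyl group, to C6, which bears a cyanomethyl group. The cyano group stands one saturated carbon away from C6. Two bonds form, C2-C7 and C4-C6, and C7-C6 and C2-N8 each drop to a single bond. The product as drawn holds a five-membered ring with one nitrogen in it. The transition state in question has the endo shape, with the carbonyl of the acetyl group s-cis to the C2-N8 double bond.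

From these structures the forecaster reasoned that the acetyl group would pull electron density from C2 into the carbonyl. It reasoned that C4 would then be the more electron-rich and more reactive end of the dipole. The forecaster judged the alkene essentially unactivated. It reasoned that the saturated carbon would insulate the cyano group, and that neither frontier orbital of the alkene should be strongly shifted. The forecaster expected the two ends of the ylide to differ in electron richness, so the two new bonds should advance unequally. The forecaster expected C4-C6 to be the clearly shorter bond at the transition state. It thought that electronic reasons should keep C2-C7 the longer of the two. The forecaster concluded that a stabilized ylide and an unactivated alkene should give an early transition state with both forming bonds still long. It guessed one value for the barrier above the complex of the two partners and one length for each forming bond.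

Here the level is ωB97M-V/def2-TZVP//B3LYP-D3(BJ)/def2-SVP in the gas phase, energies are told in free energy (harmonic, 1 atm) and a barrier is measured from the complex of the two partners, save where something else is named. The path runs in one stage. The opening question is how long the two new bonds are at the saddle point. The optimised structure has C4-C6 at 2.26 Å at the transition state. The forecast of 2.17 Å for C4-C6 came out 0.09 Å too short, which counts as a hit. The bond from the acetyl-bearing carbon appears as C2-C7 at 2.44 Å. The forecast of 2.36 Å for C2-C7 came out 0.08 Å too short, which counts as a hit. These bonds finish as C2-C7 at 1.58 Å at the product end of the path and C4-C6 at 1.55 Å.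

By bond order is meant the Wiberg bond order in the IAO basis, by charge the IAO charge, at B3LYP-D3(BJ)/def2-SVP. The saddle point carries a bond order of 0.36 for C4-C6 at the transition state and a bond order of 0.27 for C2-C7. Two further bonds of the same structure stand with a bond order of 1.53 for C7-C6 and a bond order of 1.34 for C4-N8. Measured along the path, C4-C6 stands at 37% of its change in bond order, and C2-C7 stands at 28% of its change in bond order. On average the two forming bonds stand at 33% of their change in bond order. The blind forecast that the transition state would be early holds: this is an early transition state.

Charge and orbitals come next. On charge, partner A has given up 0.09 e of charge at the transition state, and partner B has taken up 0.09 e of charge at the transition state. For the frontier orbitals, the gap from the HOMO of partner B to the LUMO of partner A at B3LYP-D3(BJ)/def2-SVP, 5.8 eV, is larger than the gap from the HOMO of partner A to the LUMO of partner B at B3LYP-D3(BJ)/def2-SVP, 5.3 eV.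

The energy of the saddle point can then be taken apart. Deforming partner A costs an electronic distortion energy of partner A of 11.9 kcal/mol at B3LYP-D3(BJ)/def2-SVP in the gas phase. Deforming partner B costs an electronic distortion energy of partner B of 10.1 kcal/mol at B3LYP-D3(BJ)/def2-SVP in the gas phase. Opposite these stands an electronic interaction energy of -21.9 kcal/mol between the two distorted partners at the transition state at B3LYP-D3(BJ)/def2-SVP in the gas phase. The step as a whole comes with a -38.3 kcal/mol reaction energy in free energy (harmonic, 1 atm) between the minima at the two ends of the path at ωB97M-V/def2-TZVP//B3LYP-D3(BJ)/def2-SVP in the gas phase.

What remains is the height of the barrier. Keeping the structures of the saddle point and of the minima on both sides as B3LYP-D3(BJ)/def2-SVP gave them, the barrier in free energy (harmonic, 1 atm) above the complex of the two partners in the gas phase is 11.1 kcal/mol at B3LYP-D3(BJ)/def2-SVP, 14.4 kcal/mol at B3LYP/6-31G(d), 12.7 kcal/mol at M06-2X/6-311+G(d,p), 9.1 kcal/mol at PBE0-D3(BJ)/def2-SVP and 13.3 kcal/mol at ωB97M-V/def2-TZVP. The blind forecast of 19.0 kcal/mol for the barrier in free energy (harmonic, 1 atm) above the complex of the two partners at ωB97M-V/def2-TZVP//B3LYP-D3(BJ)/def2-SVP in the gas phase came out 5.7 kcal/mol too high.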